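`CC[N+:7](=[CH2:2])[O-:9].C/[N:6]=[CH:5]/CC(F)(F)F`

Which number is the barrier of this step, when one saddle point seems to carry several?

Start with the ring of five atoms in which the bonds change: C2, N7 and O9 from one molecule, N6 and C5 from the other. The step as drawn is `CC[N+:7](=[CH2:2])[O-:9].C/[N:6]=[CH:5]/CC(F)(F)F>>CC[N:7]1[CH2:2][N:6](C)[C@@H:5](CC(F)(F)F)[O:9]1`. The step drawn here, read from left to right, is a 1,3-dipolar cycloaddition of a nitrone to an imine. Two bonds form, C2-N6 and O9-C5. C2-N7 drops to a single bond, and N6-C5 drops to a single bond.

Now your question can be put in parts. How high is the pass over this ring? What happens to that height as we change the kind of energy? And from which starting point do we count it?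

Throughout, energies are given in electronic energy at ωB97M-V/def2-TZVP//B3LYP-D3(BJ)/def2-SVP in the gas phase, unless something else is named, and a barrier is counted from the separated molecules. The saddle point of this step shows an 8.7 kcal/mol barrier in electronic energy above the separated molecules at ωB97M-V/def2-TZVP//B3LYP-D3(BJ)/def2-SVP in the gas phase. That is our reference figure, and the other kinds of energy can each be placed beside it.

Zero-point energy is the vibrational energy that a molecule keeps even in its lowest state. With that term included, the step has a 10.5 kcal/mol barrier in electronic energy with zero-point energy above the separated molecules at ωB97M-V/def2-TZVP//B3LYP-D3(BJ)/def2-SVP in the gas phase. Enthalpy is the next kind, and here the step has a 9.8 kcal/mol barrier in enthalpy above the separated molecules at ωB97M-V/def2-TZVP//B3LYP-D3(BJ)/def2-SVP in the gas phase. Then comes free energy, where the calculation arrives at a 23.5 kcal/mol barrier in free energy (harmonic, 1 atm) above the separated molecules at ωB97M-V/def2-TZVP//B3LYP-D3(BJ)/def2-SVP in the gas phase. Treating the low modes after Grimme leads to a 24.2 kcal/mol barrier in free energy (low modes after Grimme, 1 atm) above the separated molecules at ωB97M-V/def2-TZVP//B3LYP-D3(BJ)/def2-SVP in the gas phase. The standard state is the last term to vary. The harmonic treatment now comes to a 21.6 kcal/mol barrier in free energy (harmonic, 1 M) above the separated molecules at ωB97M-V/def2-TZVP//B3LYP-D3(BJ)/def2-SVP in the gas phase. The treatment after Grimme, on that same standard state, comes to a 22.3 kcal/mol barrier in free energy (low modes after Grimme, 1 M) above the separated molecules at ωB97M-V/def2-TZVP//B3LYP-D3(BJ)/def2-SVP in the gas phase.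

So far every count began at the separated molecules. The two partners also form a complex, and this minimum at the reactant end of the path is a starting point of its own. Counted from there, the step has a 15.5 kcal/mol barrier in electronic energy above the complex of the two partners at ωB97M-V/def2-TZVP//B3LYP-D3(BJ)/def2-SVP in the gas phase. In free energy, the same saddle point shows a 19.4 kcal/mol barrier in free energy (harmonic, 1 M) above the complex of the two partners at ωB97M-V/def2-TZVP//B3LYP-D3(BJ)/def2-SVP in the gas phase.

How far apart do the two starting points lie? Counted from the complex of the two partners the barrier in electronic energy at B3LYP-D3(BJ)/def2-SVP in the gas phase is 8.9 kcal/mol higher than counted from the separated molecules. Keep basis-set superposition in mind: with a double-zeta basis, partners that sit close use each other's basis functions, so the complex and the saddle point both come out a few kcal/mol too low relative to the separated molecules.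

Where does the step lead? It closes the ring of `CCN1CN(C)[C@@H](CC(F)(F)F)O1`. The step has a reaction energy in electronic energy between the minima at the two ends of the path at B3LYP-D3(BJ)/def2-SVP in the gas phase that comes to -14.9 kcal/mol. The path shows a reaction energy in electronic energy between the minima at the two ends of the path at ωB97M-V/def2-TZVP//B3LYP-D3(BJ)/def2-SVP in the gas phase that comes to -19.4 kcal/mol.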